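`[Pd:1]([C@@H:2](C(OC)=O)[CH2:3]c1ccc(NC2CC(C)(C)CC(=O)C=2)cc1)(<-[C:5]1N(C=CN1c1c(cc(cc1C)C)C)c1c(cc(C)cc1C)C)[Cl:4]`

The organic partner is a chain bound to Pd1 through C2, where a methyl ester sits, while C3 carries H3 and an aryl ring whose para position holds an amino link to a cyclic keto alkene. How much does it cost to carry H3 from C3 onto the metal, you ask? Here is the step: `[Pd:1]([C@@H:2](C(OC)=O)[CH2:3]c1ccc(NC2CC(C)(C)CC(=O)C=2)cc1)(<-[C:5]1N(C=CN1c1c(cc(cc1C)C)C)c1c(cc(C)cc1C)C)[Cl:4]>>[PdH:1]<-1(<-[C:5]2N(C=CN2c2c(cc(C)cc2C)C)c2c(cc(cc2C)C)C)(<-[CH:3](c2ccc(cc2)NC2CC(CC(C=2)=O)(C)C)=[CH:2]1C(OC)=O)[Cl:4]` The step is a beta-hydride elimination at palladium. An arrow in the drawing shows a ligand atom that lends electrons to the metal, and arrows from neighbouring carbons stand together for one side-on hold. Behind structures and energies stands a neural network potential, OrbMol v2. At the start Pd1 holds a dimesityl imidazolylidene carbene and chloride. Though it is not drawn, at the start H3 and C3 are already held by Pd1, an agostic contact. By the drawing, Pd1-H3 forms, and C3-H3 breaks; C3 joins Pd1 as part of the bound alkene. At the start C2 stands across Pd1 from C5, at the end the former H3 from Cl4; rearranged forms were not examined. At the end the two groups on the bound alkene stand on opposite sides of the double bond.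

A forecaster was given the drawing, the kind of step and a note on the starting form, and no number, and it reasoned that the agostic start had already paid for much of opening a coordination site, which left only a short motion and a small barrier. It judged that the strong carbene donor opposite C2 weakened Pd1-C2 and helped C2 shift toward a side-on hold, while the ester on C2 pulled the other way by stabilising the metal-alkyl bond. It reckoned that the aryl ring on C3, with its donating amino group, weakened C3-H3 and supported positive charge building at C3 as hydride moved to the metal, which lowered the saddle point and strengthened the agostic contact. It thought the form after the step well arranged, with hydride opposite the weakly influencing chloride and the alkene opposite the carbene. It took the alkene, conjugated with aryl and ester, with the electron-poor ester end accepting back-donation from the metal, to leave that form only slightly uphill, a sigma carbon-hydrogen bond being traded for a metal hydride and a pi bond. It placed the saddle point somewhat late, with H3 almost fully on Pd1 and C3-H3 well stretched, as it thought usual for such shallow hydrogen transfers.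

Now for what the calculation found, starting with the moving hydrogen. Before the step C3-H3 is 1.25 Å, at the transition state 1.64 Å. For C3-H3 in the transition structure the forecast stood at 1.48 Å, 0.16 Å too short. Pd1-H3 is 1.56 Å at the saddle and 1.53 Å after the step. On Pd1-H3 at the transition state the forecaster said 1.60 Å, which is 0.04 Å too long. Read the carbon framework next, where C2 and C3 become the alkene. Pd1-C3 is 2.25 Å before the step and 2.22 Å in the transition structure. Before the step Pd1-C2 is 2.05 Å, at the transition state 2.13 Å, after the step 2.24 Å. C2-C3 measures 1.41 Å in the transition state, against 1.48 Å before the step and 1.37 Å after the step. The two remaining ligands take part as well. At the transition state Pd1-C5 measures 2.03 Å; it is 2.05 Å before the step and 1.99 Å after the step. Before the step Pd1-Cl4 is 2.32 Å, at the saddle point 2.36 Å, after the step 2.42 Å. Then come the energies, which answer your question. OrbMol v2 approximates ωB97M-V/def2-TZVPD, and a small network taught at this level on like steps corrected its electronic energies. The electronic energies contain no zero-point energy, while a hydrogen moves in this step. The measure is gas-phase electronic energy, from the starting minimum. The hydrogen crosses a barrier that comes to 1.5 kcal/mol. A single starting conformer stands behind the barrier. The guess for the barrier, 6.0 kcal/mol, lay 4.5 kcal/mol too high. Counted from the start, the final form is 5.1 kcal/mol lower. On the end minus the start the forecaster named 3.0 kcal/mol, which is 8.1 kcal/mol too high. In one direction, forward or back, the barrier is near the error of the method.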